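What can be read off the drawing before any number is asked for? The reactant `C#[C:2][N:4](C)[C:9](=O)[O:8]C` has a nitrogen, N4, that carries three carbon groups: a methyl group, the ethynyl carbon C2 and the carbonyl carbon C9. C2 is one end of a terminal triple bond. C9 bears a carbonyl oxygen and the methoxy oxygen O8. The products are `C#[C:2][O:8]C` and `C[N:4]=[C:9]=O`. O8 must leave C9 and take its methyl group to C2. In bonds: O8-C2 forms, N4-C2 breaks, C9-O8 breaks. The reacting atoms C2, N4, C9 and O8 form a ring of four atoms at the transition state.

What would one say from the structures alone? The forecaster reasoned that the lone pair on N4 pushes into the triple bond and makes C2 the electrophilic end. It reasoned that O8 is a weak nucleophile close at hand, so O8 should lean toward C2 as the opening motion. The forecaster expected C9-O8 to lengthen only as that contact tightens, so that the new bond would run ahead of this cleavage. The forecaster pictured one continuous event, and it expected no resting point between the bond changes. The forecaster thought that the small ring and the bending of the alkyne at C2 would cost energy, while the polarisation and the stability of the isocyanate would give some of it back. It argued that making and breaking would be comparably advanced at the saddle, so the transition state should be central.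

Each of these claims needs a number, and the numbers need conventions. For the energies, the level is B3LYP-D3(BJ)/def2-SVP in the gas phase and the energies are given in electronic energy, unless something else is named; a barrier is counted from the minimum at the reactant end of the path. For the bonds, by bond order is meant the Wiberg bond order in the IAO basis.

Where do the three bonds stand at the start of the stretch, and what has already been paid there? According to the calculation, 2% into the stretch of the path in which the bonds change, the electronic energy at B3LYP-D3(BJ)/def2-SVP in the gas phase stands at 28.2 kcal/mol above the minimum at the reactant end of the path; O8-C2 is 2.15 Å long (bond order 0.05), N4-C2 is 1.36 Å long (1.11), C9-O8 is 1.39 Å long (0.96).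

The next thing to look at is the top of the path, with the same three bonds: how close has O8 come to C2, and what is left between O8 and C9 and between N4 and C2? In the computed path, 50% into that stretch the energy stands at 70.8 kcal/mol; O8-C2 is 1.46 Å long (bond order 0.80), N4-C2 is 1.49 Å long (0.83), C9-O8 is 1.96 Å long (0.29). On the place of the top, the transition state comes at 50% of the stretch of the path in which the bonds change. The blind forecast that the transition state would be central holds: judged by how far the bond changes have come, the transition state is central.

How high is that top as a barrier? The path's own level gives a barrier of 70.8 kcal/mol in electronic energy above the minimum at the reactant end of the path at B3LYP-D3(BJ)/def2-SVP in the gas phase. Does a second level change the answer? A single-point energy on the same geometries gives a barrier of 73.0 kcal/mol in electronic energy above the minimum at the reactant end of the path at ωB97M-V/def2-TZVP//B3LYP-D3(BJ)/def2-SVP in the gas phase. As to the height: the blind forecast of 42.0 kcal/mol for the barrier in electronic energy above the minimum at the reactant end of the path at B3LYP-D3(BJ)/def2-SVP in the gas phase came out 28.8 kcal/mol too low.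

Do the bonds change at once or in turn? The sceptic wants a position for each bond. For the new bond, O8-C2 is half changed at 36% of the stretch of the path in which the bonds change. For the methoxy oxygen's old bond, C9-O8 is half changed at 35% of that stretch. For the bond to nitrogen, N4-C2 is half changed at 72% of that stretch. The calculation's statement on the nitrogen bond is that along the path N4-C2 lags behind O8-C2, and likewise along the path N4-C2 lags behind C9-O8. The guess that making and breaking would be comparably advanced at the saddle fits the two bonds at O8, but the breaking of N4-C2 is less advanced there than guessed.

Is there a pause anywhere on the way? The blind forecast that the path would run in one stage holds: along the path the bonds change in one stage.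

That leaves the two bonds at O8. Turning to their sequence: the forecast that O8-C2 would change before C9-O8 along the path stays open: the calculation does not settle it.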